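`COC(=O)[C:2]#[N+:3][N-:5]C.c1cncc([C:7]#[CH:4])c1`

Question: what path does the reaction below take from its two partners to the ring, where does its transition state lie, and how high is its barrier?

The ring in which the bonds change has five atoms: C2, N3, N5, C4 and C7. Read around it, the sequence runs C2, N3, N5, C4, C7 and back to C2. The reaction as drawn is `COC(=O)[C:2]#[N+:3][N-:5]C.c1cncc([C:7]#[CH:4])c1>>COC(=O)[c:2]1[n:3][n:5](C)[cH:4][c:7]1-c1cccnc1`. The step drawn here, read from left to right, is a 1,3-dipolar cycloaddition of a nitrile imine to an alkyne.

In the partner with the ester group, C2 carries that group and is triply bonded to N3. N3 bears the positive formal charge, and N5 bears the negative one and a methyl group. In the other partner, C7 carries the pyridine ring and is triply bonded to C4, the carbon with the terminal hydrogen. The chain of three atoms C2, N3, N5 thus comes from one partner, and the pair C7, C4 from the other. Two bonds form: C2-C7 and N5-C4. The product holds all five atoms in one ring, with the ester group on C2, the pyridine ring on C7, the methyl group on N5 and the hydrogen on C4, and its structure as drawn carries no formal charges.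

Two conventions apply to the answer. The level is B3LYP-D3(BJ)/def2-SVP in the gas phase, the energies are given in electronic energy and a barrier is counted from the complex of the two partners, unless something else is named. By bond order is meant the Wiberg bond order in the IAO basis, by charge the IAO charge. The path has a single stage.

Where does the transition state lie? The transition state is reached at 24% of the stretch of the path in which the bonds change. How far have the bond changes come there? Judged by how far the bond changes have come at the transition state, 17% on average (under 40% early, over 60% late), the transition state is early; the per cent of the stretch says where it lies on the way, which is another measure. How high is the barrier? The calculation gives an 11.1 kcal/mol barrier at B3LYP-D3(BJ)/def2-SVP in the gas phase, in electronic energy, above the complex of the two partners. Beside it stands a 13.5 kcal/mol barrier at ωB97M-V/def2-TZVP//B3LYP-D3(BJ)/def2-SVP in the gas phase, in electronic energy, above the complex of the two partners.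

Now follow the path itself, and look at the atoms C2, C7, N5 and C4. 25% of the way along the stretch of the path in which the bonds change, the electronic energy at B3LYP-D3(BJ)/def2-SVP in the gas phase lies 11.0 kcal/mol above the complex of the two partners; C2-C7 measures 2.35 Å (bond order 0.22), N5-C4 measures 2.30 Å (0.24). Then look again at the same four atoms, C2 facing C7 and N5 facing C4. 75% of the way along that stretch, the energy lies at -40.0 kcal/mol; C2-C7 measures 1.70 Å (bond order 0.96), N5-C4 measures 1.75 Å (0.92). The path goes on beyond the point at 75% of that stretch: the energy there is still 63.2 kcal/mol above the minimum at the product end of the path. Over the whole path the calculation finds a -103.2 kcal/mol reaction energy at B3LYP-D3(BJ)/def2-SVP in the gas phase, in electronic energy, between the minima at the two ends of the path.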